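`CC/[CH:1]=[N+:7](/C)[CH2-:3].C/[CH:5]=[CH:8]\OC(F)(F)F`

The two reactions differ in one group, the substituent on C8 of the alkene: a trifluoromethoxy group in `C/[CH:5]=[CH:8]\OC(F)(F)F` and a cyanomethyl group in `C/[CH:5]=[CH:8]\CC#N`. Everything else is shared, down to the methyl group on C5 and the dipole `CC/[CH:1]=[N+:7](/C)[CH2-:3]`. The step as drawn for the trifluoromethoxy member is `CC/[CH:1]=[N+:7](/C)[CH2-:3].C/[CH:5]=[CH:8]\OC(F)(F)F>>CC[C@@H:1]1[N:7](C)[CH2:3][C@@H:8](OC(F)(F)F)[C@H:5]1C`, and the cyanomethyl member forms the same new bonds between the same labelled atoms. Two bonds form, C1-C5 and C3-C8, and C1, N7, C3, C8 and C5 close into a ring of five atoms. C5-C8 drops to a single bond, and C1-N7 drops to a single bond as well. The varied group sits directly on an atom that gains a bond: the oxygen of the trifluoromethoxy group is bonded to C8, where the cyanomethyl member has a methylene carbon. The partner of C8 in the new bond is C3, the methylene end of the dipole.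

What does this exchange at C8 do to the barrier? Does its effect stay at the bond forming on C8, or does it reach C1-C5 at the other alkene carbon? And where does the step end in each case? For the energies, unless something else is named, barriers are counted from the separated molecules and given in electronic energy, in the gas phase, at ωB97M-V/def2-TZVP//B3LYP-D3(BJ)/def2-SVP. In the calculation, going from the trifluoromethoxy member to the cyanomethyl member lowers the barrier in electronic energy above the separated molecules at ωB97M-V/def2-TZVP//B3LYP-D3(BJ)/def2-SVP in the gas phase by 1.9 kcal/mol, from 2.9 kcal/mol to 1.0 kcal/mol.

Both members react through an endo transition state, with methyl as the reference group and the reacting atoms in a ring of five atoms. For what comes next, bond orders are Wiberg bond orders in the IAO basis and charges are IAO charges, at B3LYP-D3(BJ)/def2-SVP. As for the place on the path, the transition state is early in both members.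

The group stands on C8. The bond to take up now is C3-C8, the new bond at that atom. Across the pair, C3-C8 at the transition state of the cyanomethyl member, 2.53 Å, is longer than that bond at the transition state of the trifluoromethoxy member, 2.45 Å. The other new bond is C1-C5, and there C1-C5 at the transition state of the trifluoromethoxy member, 2.44 Å, is longer than that bond at the transition state of the cyanomethyl member, 2.38 Å. How do the two distances stand within each structure? The optimised geometries give this: C1-C5 at the transition state of the trifluoromethoxy member, 2.44 Å, and C3-C8, 2.45 Å, are about the same, while C1-C5 at the transition state of the cyanomethyl member, 2.38 Å, is shorter than C3-C8, 2.53 Å. How far has each bond come? C1-C5 and C3-C8 are about equally far along at the transition state of the trifluoromethoxy member, and C1-C5 and C3-C8 are about equally far along at the transition state of the cyanomethyl member.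

What charge sits on the two alkene carbons? At C8, the carbon that carries the varied group, the charge on C8 at the transition state of the trifluoromethoxy member, -0.03 e, is more positive than that at the transition state of the cyanomethyl member, -0.19 e. At C5, the charge on C5 at the transition state of the trifluoromethoxy member, -0.17 e, is more negative than that at the transition state of the cyanomethyl member, -0.14 e. On the dipole side, the two members are about the same in the charge on C1 and the charge on C3, all at the transition state.

Where does the step end? For the products `CC[C@H]1[C@H](C)[C@H](OC(F)(F)F)CN1C` and `CC[C@H]1[C@H](C)[C@H](CC#N)CN1C`, the reaction energy in electronic energy between the separate, relaxed molecules of the two sides at ωB97M-V/def2-TZVP//B3LYP-D3(BJ)/def2-SVP in the gas phase for the trifluoromethoxy member, -72.8 kcal/mol, and that for the cyanomethyl member, -72.0 kcal/mol, are about the same. The barriers appear once more in a second comparison: the barrier in electronic energy above the separated molecules at B3LYP-D3(BJ)/def2-SVP in the gas phase for the trifluoromethoxy member, -1.0 kcal/mol, is higher than that for the cyanomethyl member, -3.5 kcal/mol.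

How does the barrier go with the C3-C8 distance at the transition state?

In this pair the lower barrier in electronic energy above the separated molecules at ωB97M-V/def2-TZVP//B3LYP-D3(BJ)/def2-SVP in the gas phase goes with the longer C3-C8 distance at the transition state.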